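`COC(=O)[C@]1(OC(C)=O)C[C@@H:3]2[CH:8]=[CH:6][C@H:5]1[C:7](=O)[O:9]2`

The bonds at stake are C5-C7 and C3-O9 in `COC(=O)[C@]1(OC(C)=O)C[C@@H:3]2[CH:8]=[CH:6][C@H:5]1[C:7](=O)[O:9]2>>O=[C:7]=[O:9].COC(=O)[C@]1(OC(C)=O)C[CH:3]=[CH:8][CH:6]=[CH:5]1`: both break, and no pair of atoms that is unbonded on the left becomes bonded on the right. The step drawn here, read from left to right, is a retro-Diels-Alder loss of carbon dioxide from the bicyclic adduct of a 2-pyrone and an alkene. The left side is a single molecule, `COC(=O)[C@]1(OC(C)=O)C[C@@H:3]2[CH:8]=[CH:6][C@H:5]1[C:7](=O)[O:9]2`, a bridged lactone with C3 and C5 as its bridgeheads. Three bridges of two atoms each link these bridgeheads: the alkene carbons C8 and C6; the lactone unit, with its carbonyl carbon C7 on C5 and its ring oxygen O9 on C3; and a methylene paired with a quaternary carbon. The right side holds two molecules. One is carbon dioxide, `O=[C:7]=[O:9]`, which contains C7, O9 and the former carbonyl oxygen of the lactone. The other is `COC(=O)[C@@]1(OC(C)=O)[CH:5]=[CH:6][CH:8]=[CH:3]C1`, a six-membered carbocycle with a conjugated diene running from C3 through C8 and C6 to C5. In that ring, C5-C6 rises to a double bond and C8-C3 rises to a double bond, whereas C6-C8 drops to a single bond. In the carbon dioxide, O9-C7 rises to a double bond. The quaternary carbon is the ring neighbour of C5 and carries an acetoxy group and a methyl ester group; the methylene stands between that carbon and C3. C3 and C5 are stereocentres on the left, and on the right they are alkene carbons, each with one hydrogen. Everything here is at B3LYP-D3(BJ)/def2-SVP in the gas phase, the geometries and harmonic frequencies too; the two reaction energies told here are taken between the separate, relaxed molecules of the two sides, as the product side's energy less the reactant side's; the class is one in which one molecule becomes two. This step has an electronic reaction energy of -2.0 kcal/mol; with zero-point energy it stands at -5.6 kcal/mol: a correction of -3.6 kcal/mol. Every vibration keeps some energy even at absolute zero, its zero-point energy; two molecules made from one have fewer vibrations together than the one had. For the 8,144 computed steps of whatever class in which one molecule becomes two, the largest with 24 non-hydrogen atoms, the corrections have their median at -3.8 kcal/mol; -5.0 kcal/mol to -2.4 kcal/mol holds four in five; for any such step of a class not counted here: take 3.8 kcal/mol off its electronic reaction energy; margin 1.4 kcal/mol. Within the class, over 384 counted steps, the correction has its median at -3.6 kcal/mol; -3.8 kcal/mol to -3.1 kcal/mol holds four of five; the step told here stands inside that range. The class's rule gives a further step's reaction energy with zero-point energy as its electronic reaction energy less 3.6 kcal/mol, give or take 0.5 kcal/mol, as far as that range reaches from the median; what the margin covers is the correction's spread, not the error of a reaction energy. On this step the coarser rule gives -5.8 kcal/mol against -5.6 kcal/mol computed: 0.2 kcal/mol apart, inside the coarser rule's margin of 1.4 kcal/mol. With the class's median, -2.0 kcal/mol less 3.6 kcal/mol, the estimate for this step, -5.6 kcal/mol, meets the computed value to the tenth; the nearer estimate is the class's.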